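`CO[C@@:7]1(CC#N)[CH:2]=[CH:5][C:9]1=O>>CO/[C:7](CC#N)=[CH:2]\[CH:5]=[C:9]=O`

`CO[C@@:7]1(C2CC2)[CH:2]=[CH:5][C:9]1=O>>CO/[C:7](C1CC1)=[CH:2]\[CH:5]=[C:9]=O`

As drawn, from left to right, either reaction is an electrocyclic ring opening of a cyclobutenone to a vinylketene.

The single change between the two structures is the group on C7: the cyanomethyl member has a methylene there that carries the cyano group, and the cyclopropyl member has a cyclopropyl group bonded through one of its ring carbons. Each reactant is a four-membered carbon ring with one ketone carbonyl and one ring double bond. Around the ring, C7 is joined to C2, C2 by the double bond to C5, C5 to the carbonyl carbon C9, and C9 back to C7. Besides its two ring bonds, C7 bears a methoxy group and the varied group, and it is a stereocentre. For both members the description of the bond changes is the same. C9-C7 breaks, and no bond forms, so the ring opens to a chain. C2-C7 rises to a double bond, C5-C2 drops to a single bond, and C9-C5 rises to a double bond. The varied group therefore sits directly on an atom that loses a bond. Each product is an open-chain vinylketene: C9 is the ketene carbon, doubly bonded to C5 and to its oxygen, and C7 is an alkene carbon that keeps the methoxy group and the varied group.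

Every barrier below is an electronic energy at B3LYP-D3(BJ)/def2-SVP; for either member a barrier is the height above the reactant at its lowest located minimum; a gap is called only where it is larger than 1.0 kcal/mol; the geometries come from the gas phase for both media.

In the gas phase the barrier is 31.5 kcal/mol for the cyanomethyl member and 30.0 kcal/mol for the cyclopropyl member, a gap of 1.5 kcal/mol with the cyclopropyl member as the lower.

The barriers in a conductor-like polarizable continuum model of toluene are 32.0 kcal/mol for the cyanomethyl member and 30.5 kcal/mol for the cyclopropyl member; the gap is 1.5 kcal/mol, and the lower barrier is the cyclopropyl member's.

Between the gas phase and the conductor-like model of toluene the two barriers move by +0.5 kcal/mol (the cyanomethyl member) and +0.5 kcal/mol (the cyclopropyl member); the gap, the cyclopropyl member's barrier less the cyanomethyl member's, stays at -1.5 kcal/mol: unchanged to the tenth.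

Among 350 counted pairs that 307 reactions of the class form, a single barrier moves by a median of 0.8 kcal/mol, the gap of a pair by a median of 0.2 kcal/mol, signs left aside; eight of ten gaps stay within 0.4 kcal/mol; counted over the 237 pairs whose gap is called in the gas phase: the same order in the conductor-like model of toluene in 224, the other order in none, too close to call in 13; the count takes in this pair too.

If a further pair of this class is in question, what the gap is in the gas phase serves as the estimate in the conductor-like model of toluene, and eight of ten stay within 0.4 kcal/mol of that; a single barrier is another matter: its median move, 0.8 kcal/mol, is at least twice the gap's, 0.2 kcal/mol; these numbers leave aside how near the continuum model comes to the truth.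

The gap of this pair moves by 0.0 kcal/mol, which lies within the 0.4 kcal/mol that covers eight cases of ten; and the order stands: the lower barrier is the cyclopropyl member's in the gas phase and in the conductor-like model of toluene.

How often such an estimate holds was counted on some computed cases of the class; for further cases it may hold less often.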